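Bonds to make in `C/[N+:6]([CH2-:4])=[CH:8]/[C:3](C)=O.CN(C)[CH:9]=[CH2:7]>>CN(C)[C@H:9]1[CH2:4][N:6](C)[C@@H:8]([C:3](C)=O)[CH2:7]1`: C8-C7 and C4-C9 form. Bonds to break outright: none; C7-C9 and N6-C8 drop to single bonds. As drawn, from left to right, this step is a 1,3-dipolar cycloaddition of an azomethine ylide to an alkene. The ylide is `[CH2-:4]/[N+:6](C)=[CH:8]\[C:3](C)=O`: N6 carries a formal plus charge and a methyl group, with a single bond to C4 and a double bond to C8. C4 is a methylene carbon with the formal minus charge. C8 bears one hydrogen and an acetyl group, attached through its carbonyl carbon C3. The alkene is `[CH2:7]=[CH:9]N(C)C`: C9 bears one hydrogen and a dimethylamino group, and C7 is the terminal methylene. The product `C[C:3](=O)[C@H:8]1[CH2:7][C@@H:9](N(C)C)[CH2:4][N:6]1C` has a new five-membered ring, running N6, C4, C9, C7, C8, and carries no formal charges. N6 is now a neutral tertiary amine nitrogen, C4 and C7 are ring methylenes, and C8 and C9 are stereocentres, bearing the acetyl and dimethylamino groups. Gas phase, electronic energies, barriers from the separated molecules; the geometries come from B3LYP-D3(BJ)/def2-SVP. 17.5 kcal/mol at B3LYP/def2-SVP, 6.5 kcal/mol at B3LYP-D3(BJ)/def2-SVP: this step's barrier moves by -11.0 kcal/mol between the two. Computed alike, 170 steps of its class show a median move of -9.2 kcal/mol; eight of ten of those steps lie between -10.6 kcal/mol and -7.5 kcal/mol: this step lies under the lower end of that span. For a next step computed alike expect the barrier at B3LYP-D3(BJ)/def2-SVP within 1.7 kcal/mol of its barrier at B3LYP/def2-SVP plus the class's median: no fewer than eight of ten counted steps lay within the allowance. The bare distance between this step's two barriers is 11.0 kcal/mol; the sum with the median, 8.3 kcal/mol, is 1.8 kcal/mol off, outside the allowance. The 170 steps counted include this step.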